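The ring of atoms in which the bonds change is read from the reaction as drawn, `C[N:5]=[N+:7]=[N-:8].c1cncc(C[C:4]#[CH:2])c1>>C[n:5]1[n:7][n:8][c:4](Cc2cccnc2)[cH:2]1`. As drawn, from left to right, this step is a 1,3-dipolar cycloaddition of an azide to an alkyne. At the saddle point the reacting atoms form a ring of five atoms: N5, N7 and N8 from the azide, C4 and C2 from the alkyne. N5 carries the methyl group and stands at one end of the three-nitrogen chain, and N8 stands at the other end. C2 is the terminal alkyne carbon and bears a hydrogen. C4 bears the methylene group that leads to the pyridine ring. Two bonds form, N5-C2 and N8-C4, and the drawn product accordingly has its methylene group on C4, bonded to N8.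

The saddle point and the minima on both sides were optimised at B3LYP-D3(BJ)/def2-SVP, and each other level in this discussion is a single point on those geometries. A barrier quoted for this step is always a barrier at some level, and the discussion concerns this one saddle point alone. How high is the barrier? How far does its number differ from level to level? And what does each level give for the reaction energy? The level is B3LYP-D3(BJ)/def2-SVP in the gas phase, the energies are given in electronic energy and a barrier is counted from the separated molecules, unless something else is named.

The calculation gives the step a barrier that comes to 14.3 kcal/mol in electronic energy above the separated molecules at B3LYP-D3(BJ)/def2-SVP in the gas phase. The first single point differs in basis set alone and returns a barrier that comes to 13.3 kcal/mol in electronic energy above the separated molecules at B3LYP-D3(BJ)/6-31G(d)//B3LYP-D3(BJ)/def2-SVP in the gas phase. The second keeps that basis set, takes another functional and returns a barrier that comes to 18.1 kcal/mol in electronic energy above the separated molecules at M06-2X/6-31G(d)//B3LYP-D3(BJ)/def2-SVP in the gas phase. With the third, functional and basis set are both new, and the saddle point stands at a barrier that comes to 17.1 kcal/mol in electronic energy above the separated molecules at PBE0-D3(BJ)/def2-TZVP//B3LYP-D3(BJ)/def2-SVP in the gas phase. The fourth, again new in both respects, yields a barrier that comes to 19.7 kcal/mol in electronic energy above the separated molecules at ωB97X-D/6-311+G(d,p)//B3LYP-D3(BJ)/def2-SVP in the gas phase.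

Now the reaction energies, taken in the same sequence. Between the separated `CN=[N+]=[N-]` and `C#CCc1cccnc1` on one side and `Cn1cc(Cc2cccnc2)nn1` on the other, the optimised structures have a reaction energy that comes to -76.6 kcal/mol in electronic energy between the separate, relaxed molecules of the two sides at B3LYP-D3(BJ)/def2-SVP in the gas phase. The first single point returns a reaction energy that comes to -77.7 kcal/mol in electronic energy between the separate, relaxed molecules of the two sides at B3LYP-D3(BJ)/6-31G(d)//B3LYP-D3(BJ)/def2-SVP in the gas phase. From the second comes a reaction energy that comes to -81.4 kcal/mol in electronic energy between the separate, relaxed molecules of the two sides at M06-2X/6-31G(d)//B3LYP-D3(BJ)/def2-SVP in the gas phase. The third gives a reaction energy that comes to -79.5 kcal/mol in electronic energy between the separate, relaxed molecules of the two sides at PBE0-D3(BJ)/def2-TZVP//B3LYP-D3(BJ)/def2-SVP in the gas phase. The fourth yields a reaction energy that comes to -77.6 kcal/mol in electronic energy between the separate, relaxed molecules of the two sides at ωB97X-D/6-311+G(d,p)//B3LYP-D3(BJ)/def2-SVP in the gas phase.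

It remains to set each barrier against the one at the level of the geometries. For the first single point, from B3LYP-D3(BJ)/def2-SVP to B3LYP-D3(BJ)/6-31G(d)//B3LYP-D3(BJ)/def2-SVP the barrier, counted from the separated molecules, moves by 1.0 kcal/mol: the two values count as about the same; both barriers are in electronic energy in the gas phase. Turning to the second, from B3LYP-D3(BJ)/def2-SVP to M06-2X/6-31G(d)//B3LYP-D3(BJ)/def2-SVP the barrier, counted from the separated molecules, rises by 3.8 kcal/mol; both barriers are in electronic energy in the gas phase. For the third, from B3LYP-D3(BJ)/def2-SVP to PBE0-D3(BJ)/def2-TZVP//B3LYP-D3(BJ)/def2-SVP the barrier, counted from the separated molecules, rises by 2.8 kcal/mol; both barriers are in electronic energy in the gas phase. And for the fourth, from B3LYP-D3(BJ)/def2-SVP to ωB97X-D/6-311+G(d,p)//B3LYP-D3(BJ)/def2-SVP the barrier, counted from the separated molecules, rises by 5.4 kcal/mol; both barriers are in electronic energy in the gas phase.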